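Put yourself where the forecaster stood. It could see the structures, the bonds that change, the level and the medium; it could see no number from the calculation. Here is what lay in front of it, and in front of you: `FC(F)(F)c1cccc(/[N:5]=[CH:3]/[CH:1]=[CH:2]\[CH3:7])c1>>FC(F)(F)c1cccc([NH:5]/[CH:3]=[CH:1]\[CH:2]=[CH2:7])c1`.

As drawn, from left to right, this step is a [1,5] sigmatropic shift of hydrogen from a methyl group, cis to the imine carbon and facing the lone pair of nitrogen, to the nitrogen of a 1-azadiene, giving a dienamine.

Read the labels with me. H7 is bonded to C7, the methyl carbon, and N5 bears the aryl ring with its trifluoromethyl group. Between them the chain runs through C2, C1 and C3. In the product the former H7 is bonded to N5, so the H7-C7 bond breaks and the H7-N5 bond forms. C7-C2 gains double-bond character, and C1-C3 gains double-bond character. C2-C1 drops to a single bond, and C3-N5 drops to a single bond.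

What can you reason from that alone? The forecaster reasoned that the barrier would come from a carbon-hydrogen bond that had to be largely broken. The forecaster pictured partial bonds at both ends of the moving hydrogen at the top of the climb. It thought the aryl ring with its trifluoromethyl group would make the nitrogen a somewhat poorer acceptor for the hydrogen. The forecaster judged the starting imine to be the more stable tautomer, so it expected the step to run uphill. That slope should push the transition state toward the product side. The forecaster expected the carbon-hydrogen bond to be stretched a long way and the nitrogen-hydrogen bond to be already short. The forecaster guessed a figure for the barrier and a length for each of the two bonds, and it concluded that the transition state would be late.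

Now to the calculation. How high is the climb? The setting, unless another is named: electronic energy, ωB97M-V/def2-TZVP//B3LYP-D3(BJ)/def2-SVP, the gas phase, with a barrier measured from the minimum at the reactant end of the path. The climb comes out as a barrier of 29.0 kcal/mol in electronic energy above the minimum at the reactant end of the path at ωB97M-V/def2-TZVP//B3LYP-D3(BJ)/def2-SVP in the gas phase. The blind forecast of 36.0 kcal/mol for the barrier in electronic energy above the minimum at the reactant end of the path at ωB97M-V/def2-TZVP//B3LYP-D3(BJ)/def2-SVP in the gas phase turned out 7.0 kcal/mol too high. For the whole step the calculation gives a reaction energy of 1.7 kcal/mol in electronic energy between the minima at the two ends of the path at ωB97M-V/def2-TZVP//B3LYP-D3(BJ)/def2-SVP in the gas phase.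

What does the top of the climb look like? The path runs in one stage, and the transition state has a single imaginary frequency of 1839i cm-1. H7-N5 makes up 53% of the stretching of the two forming and breaking bonds in the imaginary mode, and H7-C7 makes up 47% of the stretching of the two forming and breaking bonds in the imaginary mode.

Take the bond that breaks. It runs from H7-C7 measuring 1.10 Å at the reactant end of the path to H7-C7 measuring 1.39 Å at the transition state. The forecast of 1.45 Å for H7-C7 turned out 0.06 Å too long, which counts as a hit.

Now the bond that forms, where you have H7-N5 measuring 1.02 Å at the product end of the path and H7-N5 measuring 1.34 Å at the transition state. The forecast of 1.28 Å for H7-N5 turned out 0.06 Å too short, which counts as a hit.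

What about the electrons? The charges are IAO charges and the bond orders are of Wiberg's kind, in the IAO basis, at B3LYP-D3(BJ)/def2-SVP. The moving hydrogen goes from 0.16 e on H7 at the reactant end of the path to 0.21 e on H7 at the transition state. The methyl carbon goes from -0.39 e on C7 at the reactant end of the path to -0.45 e on C7 at the transition state.

Look along the chain next. There you find C7-C2 with a bond order of 1.36 and C1-C3 with a bond order of 1.36. Beside them stand C2-C1 with a bond order of 1.47 and C3-N5 with a bond order of 1.48.

And the two bonds to the moving hydrogen? You read H7-C7 with a bond order of 0.45 beside H7-N5 with a bond order of 0.43. H7-C7 has covered 52% of the way to its product bond order, and H7-N5 has covered 48% of the way to its product bond order. H7-C7 and H7-N5 are about equally far along at the transition state, with a synchronicity of 0.96 at the transition state. The blind forecast that the transition state would be late does not hold: this is a central transition state.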